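The groups on and next to the reacting atoms can be read from the reaction as drawn, `C[N+:1](=[CH2:6])[N-:9]C(=O)C(F)(F)F.CC(=O)[C:4](C)=[CH2:7]>>CC(=O)[C@:4]1(C)[N:9](C(=O)C(F)(F)F)[N:1](C)[CH2:6][CH2:7]1`. As drawn, from left to right, this step is a 1,3-dipolar cycloaddition of an azomethine imine to an alkene. The azomethine imine `[CH2:6]=[N+:1](C)[N-:9]C(=O)C(F)(F)F` is a neutral molecule with two formal charges: N1 carries the positive one and N9 the negative one. N1 bears a methyl group and is joined by a double bond to C6, a methylene carbon, and by a single bond to N9. N9 bears a trifluoroacetyl group, whose carbonyl carbon stands directly next to the negatively charged nitrogen. The alkene `[CH2:7]=[C:4](C)C(C)=O` is a ketone with a carbon-carbon double bond between C4 and C7. C7 is a terminal methylene carbon. C4 carries a methyl group and an acetyl group, and the carbonyl carbon of that acetyl group is bonded directly to C4. The product `CC(=O)[C@@:4]1(C)[CH2:7][CH2:6][N:1](C)[N:9]1C(=O)C(F)(F)F` is a single molecule with no formal charges, built on a saturated five-membered ring with two adjacent nitrogens. Its ring atoms run in the sequence C4, N9, N1, C6, C7. C6-C7 is a new bond between the two methylene carbons. N9-C4 is a new bond between the acylated nitrogen and the alkene carbon that bears the methyl and acetyl groups. C6-N1 drops to a single bond, and C7-C4 drops to a single bond. With four different neighbours, C4 is a stereocentre in the product, and the drawing gives it one configuration. One set of geometries, optimised at B3LYP-D3(BJ)/def2-SVP, serves both levels; the energies are electronic, in the gas phase; each reaction energy is taken between the separate, relaxed molecules of the two sides. At B3LYP-D3(BJ)/def2-SVP this step's reaction energy is -43.1 kcal/mol; at ωB97M-V/def2-TZVP it is -43.5 kcal/mol: the reaction energy shifts by -0.4 kcal/mol. Within the class, over 494 counted steps, shifts run from -2.9 kcal/mol to -0.6 kcal/mol in eight cases of ten, with a median of -2.0 kcal/mol; this step, one of those counted, lies over that span. As to a further step of the class, its reaction energy at B3LYP-D3(BJ)/def2-SVP less 2.0 kcal/mol stands for the one at ωB97M-V/def2-TZVP, with a margin of 1.4 kcal/mol, as far as that span reaches from the median; that margin is on the change of level alone; 1.4 kcal/mol of margin on a median of 2.0 kcal/mol is more than half: what carries to a further step is the direction of the shift more than its size. On this step: -43.1 kcal/mol less 2.0 kcal/mol gives -45.1 kcal/mol, where ωB97M-V/def2-TZVP gives -43.5 kcal/mol; the difference, 1.6 kcal/mol, is outside the margin; taken over unchanged, the value at B3LYP-D3(BJ)/def2-SVP would lie 0.4 kcal/mol from the one at ωB97M-V/def2-TZVP: closer than the rule's estimate.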